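The first reactant, `C[c:7]1nc[cH:2][n:6][n:4]1`, is a six-membered ring holding three nitrogen atoms. C7 bears the methyl group and stands between N4 and the third ring nitrogen, while C2 bears a hydrogen and stands next to N6. N4 and N6 are bonded to each other. The second reactant, `COc1cccc([C:8]#[CH:3])c1`, is an alkyne: C8 bears the methoxyphenyl ring and C3 bears a hydrogen.

Written out, the step is `C[c:7]1nc[cH:2][n:6][n:4]1.COc1cccc([C:8]#[CH:3])c1>>COc1cccc(-[c:8]2[c:7](C)nc[cH:2][cH:3]2)c1.[N:6]#[N:4]`. Two bonds form, C7-C8 and C2-C3, and two break, C7-N4 and N6-C2. The methyl group stays on C7 and the methoxyphenyl ring on C8, next to each other in `COc1cccc(-[c:8]2[cH:3][cH:2]cn[c:7]2C)c1`, and N4 and N6 depart as `N#N`. C8 and C3 stay bonded to each other and both enter the ring of `COc1cccc(-[c:8]2[cH:3][cH:2]cn[c:7]2C)c1`; the third ring nitrogen stays on C7 and is the one nitrogen of that ring. The step drawn here, read from left to right, is a Diels-Alder reaction of a triazine or pyridazine with an alkyne in which dinitrogen leaves in the same kinetic step. From the saddle point the path followed at this level leads down to the aromatic ring and dinitrogen and passes the bicyclic adduct's geometry without stopping at a minimum.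

The drawing names the bonds; it leaves open where the transition state lies, how high it stands and in what order the four bonds change. For the numbers that come, unless the sentence names something else, read every energy as electronic energy at B3LYP-D3(BJ)/def2-SVP in the gas phase and every barrier as measured from the complex of the two partners. Here, by bond order is meant the Wiberg bond order in the IAO basis, by charge the IAO charge.

Where on the path does the transition state lie? The transition state is reached at 17% of the stretch of the path in which the bonds change. Early or late is judged here by the bond orders: on average the four forming and breaking bonds have come 20% of their way at the transition state (early under 40%, late over 60%), which makes it early; the place on the way, in per cent of the stretch, is a second measure. How high does it stand? In the calculation the climb comes to a 30.1 kcal/mol barrier above the complex of the two partners, in electronic energy at B3LYP-D3(BJ)/def2-SVP in the gas phase. Beside it stands a 32.6 kcal/mol barrier above the complex of the two partners, in electronic energy at ωB97M-V/def2-TZVP//B3LYP-D3(BJ)/def2-SVP in the gas phase. Which of the two new bonds is further along at the transition state? At the transition state, C2-C3 is further along than C7-C8.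

Attention goes to C2 and C3, and to C7 and C8, the atoms of the two new bonds. The point at 25% of the stretch of the path in which the bonds change has an electronic energy at B3LYP-D3(BJ)/def2-SVP in the gas phase of 25.8 kcal/mol above the complex of the two partners, with 2.35 Å for C7-C8 (bond order 0.36), 1.72 Å for C2-C3 (0.74), 1.40 Å for C7-N4 (1.16), 1.44 Å for N6-C2 (1.06). Do the four bonds change together or one after the other? Along the path C2-C3 changes before C7-C8, and along the path N6-C2 and C7-N4 change together. C2-C3 is half changed at 25% of the stretch of the path in which the bonds change, and C7-C8 is half changed at 40% of that stretch. On the side of the breaking bonds, C7-N4 is half changed at 66% of that stretch, and N6-C2 is half changed at 65% of that stretch. The path runs in two stages through a single transition state, with no minimum between them.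

Attention then turns to N4 and N6, whose bonds to C7 and C2 are the ones to break. The point at 74% of the stretch of the path in which the bonds change has an electronic energy at B3LYP-D3(BJ)/def2-SVP in the gas phase of 17.7 kcal/mol below the complex of the two partners, with 1.48 Å for C7-C8 (bond order 1.09), 1.46 Å for C2-C3 (1.16), 1.82 Å for C7-N4 (0.50), 1.84 Å for N6-C2 (0.50). The path goes on beyond the point at 74% of that stretch: the energy there is still 69.3 kcal/mol above the minimum at the product end of the path. The step as a whole comes out at a -87.0 kcal/mol reaction energy between the minima at the two ends of the path, in electronic energy at B3LYP-D3(BJ)/def2-SVP in the gas phase.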